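The bonds that have to be made are named by the drawing, `CO[C:2]1=[CH:7][CH:8]=[CH:6]C1.CC(=O)OC[CH:1]=[O:4]>>CO[C@:2]12C[C@H:6]([CH:8]=[CH:7]1)[O:4][C@H:1]2COC(C)=O`: C2-C1 and C6-O4 are the new ones. Nothing breaks outright in the drawing: C1-O4 drops to a single bond, C2-C7 drops to a single bond, C8-C6 drops to a single bond, and C7-C8 rises to a double bond. The acetoxymethyl group stays on C1, and the methoxy group stays on C2. At the saddle point the reacting atoms form a ring of six atoms, and the shape is exo.

As drawn, from left to right, this step is a hetero-Diels-Alder reaction of a diene with a heterodienophile.

A sceptic asks what one number for this saddle point can mean. How high is the barrier, and in which energy? Counted from where? Does the number stay put when the kind of energy changes, or the method, or the surroundings?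

Those terms need fixing before any value: here the level is ωB97M-V/def2-TZVP//B3LYP-D3(BJ)/def2-SVP in the gas phase, energies are told in electronic energy and a barrier is measured from the separated molecules, save where something else is named. The calculation assigns the step a barrier of 22.3 kcal/mol above the separated molecules, in electronic energy at ωB97M-V/def2-TZVP//B3LYP-D3(BJ)/def2-SVP in the gas phase.

What do the vibrations do to that bare value? Next in the line comes a barrier of 24.5 kcal/mol above the separated molecules, in electronic energy with zero-point energy at ωB97M-V/def2-TZVP//B3LYP-D3(BJ)/def2-SVP in the gas phase. And the thermal terms? Beside it stands a barrier of 23.7 kcal/mol above the separated molecules, in enthalpy at ωB97M-V/def2-TZVP//B3LYP-D3(BJ)/def2-SVP in the gas phase.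

The free energy of activation is the difference in Gibbs free energy between the transition state and the separated reactants in their standard state. The computed step carries a barrier of 37.9 kcal/mol above the separated molecules, in free energy (harmonic, 1 atm) at ωB97M-V/def2-TZVP//B3LYP-D3(BJ)/def2-SVP in the gas phase. How much of that rests on the handling of the low modes? The other treatment brings a barrier of 38.7 kcal/mol above the separated molecules, in free energy (low modes after Grimme, 1 atm) at ωB97M-V/def2-TZVP//B3LYP-D3(BJ)/def2-SVP in the gas phase. And the standard state? Its change brings a barrier of 36.0 kcal/mol above the separated molecules, in free energy (harmonic, 1 M) at ωB97M-V/def2-TZVP//B3LYP-D3(BJ)/def2-SVP in the gas phase, and with both changes the calculation arrives at a barrier of 36.8 kcal/mol above the separated molecules, in free energy (low modes after Grimme, 1 M) at ωB97M-V/def2-TZVP//B3LYP-D3(BJ)/def2-SVP in the gas phase.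

What happens to the number when the method changes and the geometries stay? Level after level on the same structures (the saddle point and the minima on both sides, from B3LYP-D3(BJ)/def2-SVP), the barrier in electronic energy above the separated molecules in the gas phase reads 17.7 kcal/mol at B3LYP-D3(BJ)/def2-SVP, 18.5 kcal/mol at M06-2X/6-31G(d), 23.1 kcal/mol at M06-2X/def2-TZVP, 18.7 kcal/mol at PBE0-D3(BJ)/def2-TZVP and 22.3 kcal/mol at ωB97M-V/def2-TZVP.

What does a continuum around the molecules do to the count? For the nonpolar choice of surroundings, the barrier, counted from the separated molecules, rises by 1.3 kcal/mol on the way from the gas phase into a conductor-like polarizable continuum model of toluene, at B3LYP-D3(BJ)/def2-SVP, in electronic energy, and the barrier, counted from the separated molecules, rises by 2.4 kcal/mol on the way from the gas phase into the SMD (solvation model based on density) continuum model of toluene, at B3LYP-D3(BJ)/def2-SVP, in electronic energy. For the polar choice, the barrier, counted from the separated molecules, rises by 2.4 kcal/mol on the way from the gas phase into a conductor-like polarizable continuum model of acetonitrile, at B3LYP-D3(BJ)/def2-SVP, in electronic energy, and the barrier, counted from the separated molecules, rises by 3.4 kcal/mol on the way from the gas phase into the SMD (solvation model based on density) continuum model of acetonitrile, at B3LYP-D3(BJ)/def2-SVP, in electronic energy.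

Where does the step lead? The path shows a 1.8 kcal/mol reaction energy between the minima at the two ends of the path, in electronic energy at B3LYP-D3(BJ)/def2-SVP in the gas phase. The step ends with a -4.0 kcal/mol reaction energy between the minima at the two ends of the path, in electronic energy at ωB97M-V/def2-TZVP//B3LYP-D3(BJ)/def2-SVP in the gas phase.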